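`O=[C:2]([CH:6]=[N+:4]=[N-:9])[CH2:7]C1OCCO1>>[N:9]#[N:4].O=[C:2]=[CH:6][CH2:7]C1OCCO1` is the 1,3-dioxolan-2-yl member, and `CCO[CH2:7][C:2](=O)[CH:6]=[N+:4]=[N-:9]>>CCO[CH2:7][CH:6]=[C:2]=O.[N:4]#[N:9]` is the ethoxy member. As drawn, from left to right, either reaction is a Wolff rearrangement.

The single change between the two structures is the group on C7. The 1,3-dioxolan-2-yl member carries there a five-membered ring of three carbons and two oxygens, bound to C7 through the ring carbon that lies between the two oxygens; the ethoxy member carries an ethyl group bound to C7 through oxygen. The rest of the drawing is common to both. Each molecule is a diazo ketone: the methylene carbon C7 is bonded to the carbonyl carbon C2, and C2 is bonded to C6, which bears one hydrogen and the diazo unit, with a formal positive charge on N4 and a formal negative charge on N9. In both reactions C7-C6 forms, while C7-C2 and C6-N4 break. The changed group therefore sits directly on C7, an atom that gains one bond and loses another. C2-C6 rises to a double bond, and N4-N9 to a triple bond. The products are dinitrogen, made up of N4 and N9, and a ketene in which C2 is doubly bonded to both C6 and oxygen, with C7 and its group attached to C6.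

The level and the medium stay the same throughout: B3LYP-D3(BJ)/def2-SVP, in the gas phase; both members' barriers are counted from the reactant at its lowest located minimum; no lower barrier is named where the two lie within 1.0 kcal/mol; both kinds of energy rest on the geometries computed at B3LYP-D3(BJ)/def2-SVP, and the harmonic frequencies are computed there too; the free energies are for 298.15 K, each molecule taken as an ideal gas at 1 atm. The 1,3-dioxolan-2-yl member's barrier stands at 44.4 kcal/mol and the ethoxy member's at 45.1 kcal/mol in electronic energy, a gap of 0.7 kcal/mol: too close to call. In free energy, the 1,3-dioxolan-2-yl member has a barrier of 38.2 kcal/mol and the ethoxy member one of 41.5 kcal/mol; between the two lies a gap of 3.3 kcal/mol, the 1,3-dioxolan-2-yl member being the lower. The change from electronic energy to free energy moves the 1,3-dioxolan-2-yl member's barrier by -6.2 kcal/mol and the ethoxy member's by -3.6 kcal/mol; with its sign, as the ethoxy member's barrier less the 1,3-dioxolan-2-yl member's, the gap reads +0.7 kcal/mol and then +3.3 kcal/mol: a move of 2.6 kcal/mol. For the 65 pairs counted in this class, which 69 reactions make up, a gap moves by 1.0 kcal/mol in the median where a barrier moves by 5.0 kcal/mol (sizes alone), and by 1.9 kcal/mol or less in eight pairs of ten; taken over the 24 pairs whose gap is called in electronic energy: the same order in free energy in 16, the other order in 1, too close to call in 7; the class's count takes in this pair too. If a further pair of this class is in question, the gap in free energy is estimated as the gap in electronic energy, plus or minus 1.9 kcal/mol in eight cases of ten; a barrier by itself moves by 5.0 kcal/mol in the median, at least twice as far as a gap (1.0 kcal/mol); the 1.9 kcal/mol comes from the spread of the gaps' moves and says nothing of the error of the harmonic treatment. For this pair the gap's move is 2.6 kcal/mol: beyond the 1.9 kcal/mol that covers eight cases of ten; in electronic energy the two are too close to call; in free energy the 1,3-dioxolan-2-yl member has the lower barrier.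

How often such an estimate holds was counted on some computed cases of the class; for further cases it may hold less often.

Outside that comparison, on the same geometries, the more reliable ωB97M-V/def2-TZVP gives electronic barriers of 32.4 kcal/mol for the 1,3-dioxolan-2-yl member and 38.3 kcal/mol for the ethoxy member. By those values the 1,3-dioxolan-2-yl member has the lower barrier.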